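In `FC(F)(F)[C:1](=[O:9])[N-:7][N+:5]#[C:6]c1ccccc1>>FC(F)(F)[c:1]1[o:9][c:6](-c2ccccc2)[n:5][n:7]1`, what happens to the bonds C6-O9, N7-C1, C6-N5 and C1-O9, and how high is the barrier of this step?

As drawn, from left to right, this step is a ring closure of an N-acyl nitrile imine to a 1,3,4-oxadiazole.

C6-O9 has to be made, and it is the one bond that forms as drawn; no bond has to be broken outright, and the other three labelled bonds change in order. The reactant `[O:9]=[C:1]([N-:7][N+:5]#[C:6]c1ccccc1)C(F)(F)F` is an open chain, and its one ring is the phenyl ring on C6. C1 is a carbonyl carbon: it carries the trifluoromethyl group, a double bond to O9 and a single bond to N7. N7 bears a formal negative charge and is bonded to N5, which bears a formal positive charge, so the molecule as a whole is neutral. N5 is joined to C6 by a triple bond. The chain O9, C1, N7, N5, C6 has five atoms, so joining its two ends, O9 and C6, closes a five-membered ring. In the same step C1-O9 drops to a single bond, N7-C1 rises to a double bond, and C6-N5 drops from a triple to a double bond. The nitrogen-nitrogen bond is single on both sides as drawn. What is new in the product `FC(F)(F)[c:1]1[n:7][n:5][c:6](-c2ccccc2)[o:9]1` is the five-membered ring: N7 and N5 carry no formal charge, O9 is bonded to both C1 and C6, C1 bears the trifluoromethyl group and C6 the phenyl group.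

Barriers from the reactant at its lowest located minimum, in electronic energy, in the gas phase, on geometries optimised at B3LYP-D3(BJ)/def2-SVP. At B3LYP/def2-SVP this step's barrier is 8.8 kcal/mol, at B3LYP-D3(BJ)/def2-SVP 7.6 kcal/mol: a move by -1.2 kcal/mol. The 44 steps of its class computed alike show -1.2 kcal/mol in the median for that change, eight of ten between -1.3 kcal/mol and -0.9 kcal/mol: this step lies inside that span. In eight of ten or more of these steps the class's median, added to the barrier at B3LYP/def2-SVP, gave the barrier at B3LYP-D3(BJ)/def2-SVP to within 0.3 kcal/mol: on a next step of the class computed alike allow for that much. Tried on this step: 7.6 kcal/mol expected, 7.6 kcal/mol found at B3LYP-D3(BJ)/def2-SVP: off by 0.0 kcal/mol, inside the allowance.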